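Groups at the reacting atoms, as drawn: `C=C[N:2]=[N+:3]=[N-:9].CC[C:7]#[C:1]C(=O)OC>>C=C[n:2]1[n:3][n:9][c:7](CC)[c:1]1C(=O)OC`. As drawn, from left to right, this step is a 1,3-dipolar cycloaddition of an azide to an alkyne.

The azide `C=C[N:2]=[N+:3]=[N-:9]` is a chain of three nitrogens. N2 carries an ethenyl group, whose carbon-carbon double bond stands right next to the azide chain. N3, in the middle of the chain, has the formal plus charge and bears no substituent. N9, the terminal nitrogen, has the formal minus charge and bears no substituent either. N2 is drawn double-bonded to N3, and N3 double-bonded to N9.

The alkyne `CC[C:7]#[C:1]C(=O)OC` has its triple bond between C7 and C1, and both of these carbons carry a carbon substituent, with no hydrogen on either. C7 carries an ethyl group. C1 carries the methyl ester group, joined through the carbonyl carbon, which places the carbonyl directly next to the triple bond.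

Two bonds form. N2-C1 forms between the azide nitrogen with the ethenyl group and the alkyne carbon with the ester group. N9-C7 forms between the terminal azide nitrogen and the alkyne carbon with the ethyl group. Nothing breaks as drawn, and both molecules keep all their atoms. N3-N9 is drawn double in the azide and C1-C7 triple in the alkyne; in the product both are ring bonds.

The product `C=C[n:2]1[n:3][n:9][c:7](CC)[c:1]1C(=O)OC` is a triazole, with a new five-membered ring of three adjacent nitrogens and two carbons, and it has no formal charges. N2 now bears the ethenyl group and ring bonds to N3 and C1. C1 bears the ester group, and C7 bears the ethyl group and ring bonds to N9 and C1.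

Gas phase, electronic energies, barriers from the separated molecules; the geometries come from B3LYP-D3(BJ)/def2-SVP. At B3LYP-D3(BJ)/def2-SVP this step's barrier is 11.4 kcal/mol, at B3LYP-D3(BJ)/def2-TZVP 16.3 kcal/mol: a move by +4.9 kcal/mol. For that change the class's median is +3.6 kcal/mol over 132 steps computed alike; eight of ten lie between +3.0 kcal/mol and +4.9 kcal/mol; this step lies at the upper edge of that span. The barrier at B3LYP-D3(BJ)/def2-SVP with the class's median added came within 1.3 kcal/mol of the barrier at B3LYP-D3(BJ)/def2-TZVP in eight of ten or more of these steps: allow for as much on a next step of the class. This step's own sum, 15.0 kcal/mol, misses its barrier at B3LYP-D3(BJ)/def2-TZVP by 1.3 kcal/mol: within the allowance; taken as it is, the barrier at B3LYP-D3(BJ)/def2-SVP misses that at B3LYP-D3(BJ)/def2-TZVP by 4.9 kcal/mol; this step is one of the 132 steps counted.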